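I begin with what the forecaster could see: the structures, the bonds that change, the level, the medium. It saw no number of the calculation. I write the step down as drawn: `N12[C@@H](CC(c3ccc4ccccc4c3)=C(c3ccccc3)C2=O)C[C@@H:3]([CH2:8]1)[O:9][C:1](=[O:6])C>>C[C:1](=[O:9])[OH:6].[CH:8]1=[CH:3]C[C@@H]2CC(c3ccc4ccccc4c3)=C(c3ccccc3)C(=O)N21`. The drawing shows a loss of acetic acid from an acetate.

I read the drawing. The acetate group sits on a five-membered ring. The other ring carries a phenyl group and a naphthyl group on its double bond. C1 is the acetate carbon. It carries O6 as its double-bonded oxygen, and O9 links it to C3. C8 is the ring neighbour of C3, and it is bonded to the lactam nitrogen. H8 sits on C8. Now the changes. O6-H8 forms. O9-C3 breaks. C8-H8 breaks. C3-C8 becomes double. C1-O9 becomes double. C1-O6 turns into a single bond. I commit to that list.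

Now the forecaster's reasoning. The forecaster reasoned that O6 would take H8 from C8 as O9-C3 broke. It expected O9-C3 to stretch well ahead of the hydrogen transfer. The forecaster reasoned that this would leave the acetate partly anionic and C3 partly cationic. It reasoned that a secondary C3 should lower the barrier against a primary acetate. It thought a tertiary centre would help more. The forecaster expected the effects of the amide nitrogen to largely cancel or to give a small net lowering. It reasoned that an electronic barrier should be a little larger than a figure softened by zero-point motion of the hydrogen. It expected O9-C3 to be strongly stretched by ionic cleavage. It expected H8 to sit roughly central between O6 and C8 and slightly closer to O6 since the acetate should be strongly basic.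

Now the calculation. Counting starts at the minimum at the start of the path, in gas-phase electronic energy. Coordinates and energies rest on a neural network potential named OrbMol v2. The potential was fitted to ωB97M-V in def2-TZVPD. Each electronic energy includes a correction from a small network taught on related steps at the potential's target DFT level.

I take the energy of the step. The computation yields a 49.1 kcal/mol barrier. The blind guess of 45.0 kcal/mol for the barrier lies 4.1 kcal/mol under the calculated value. The step as a whole has an energy of reaction of 7.0 kcal/mol between the path's two minima, with the products together as one complex. A single initial conformer underlies the barrier.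

Now the hydrogen. I begin with a C8-H8 length of 1.09 Å at the reactant end of the path. Against that I set C8-H8 at 1.33 Å at the saddle point, beside O6-H8 of length 1.29 Å at the saddle. The forecast of 1.25 Å for O6-H8 is 0.04 Å shorter than the calculated value. For scale I note O6-H8 measuring 0.98 Å in the path's last minimum.

Next, the bond orders. The bond orders are Wiberg values, by GFN2-xTB. For the transferring hydrogen I read an O6-H8 bond order of 0.37 at the saddle point and a C8-H8 bond order of 0.44. The acetate carbon shows a C1-O6 bond order of 1.42 and a C1-O9 bond order of 1.47. Between the two ring carbons I find a C3-C8 bond order of 1.35.

I come to the carbon-oxygen bond that breaks. Its computed value is an O9-C3 bond order of 0.32. I set O9-C3 at 1.44 Å at the start of the path against O9-C3 at 1.98 Å at the transition state. The guess of 2.15 Å for O9-C3 is 0.17 Å longer than the calculated value. The electronic energies hold no zero-point energy, and a hydrogen moves in this step.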